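Question: for the chain of two computed steps that opens with `[H]/N=[NH+]/[N-]CC(N)=O`, say which bonds change in each step, how each of them stands at its saddle point, and what the energy profile looks like.

Answer. The first structure, written with labels as `[H]/[N:7]=[NH+:11]/[N-:4][CH2:10][C:3](=O)[NH2:5]`, is an open chain without any ring. On one side stands a row of three nitrogens. N7 carries one hydrogen and is doubly bonded to N11. N11 carries Ha and a formal positive charge. N4 carries a formal negative charge. N4 is bonded to the methylene carbon C10, and C10 to the carbonyl carbon C3 of a primary amide group. The amide nitrogen N5 carries two hydrogens, one of them H5. In step 1 C3-Ha forms and Ha-N11 and C3-C10 break. What does that do to the drawing? C10 and C3 were the only link between the nitrogen row and the amide group, and where C3-C10 breaks there are two molecules in place of one. They are `[H]/N=N/N=C` and `NC=O`. In `[H]/[N:7]=[N:11]/[N:4]=[CH2:10]` N11 bears no hydrogen and no formal charge, and N4 bears no charge. What is left is a row of three nitrogens and one carbon with two double bonds in it. C10-N4 rises to a double bond between the two sides of this step. In `O=[CH:3][NH2:5]` C3 carries Ha at the place where C10 was attached. The oxygen and N5, with its two hydrogens, are drawn unchanged.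

How far has each of these bonds come at the saddle point? Bond orders are Wiberg bond orders in the IAO basis and charges are IAO charges, at B3LYP-D3(BJ)/def2-SVP on the data set's geometries. The computed saddle point has C3-Ha with a bond order of 0.43 at the saddle point of step 1, Ha-N11 with a bond order of 0.43 and C3-C10 with a bond order of 0.42. Beside them stands C10-N4 with a bond order of 1.35. The distances in this picture are C3-Ha at 1.39 Å and Ha-N11 at 1.33 Å and C3-C10 at 2.07 Å.

Labels run through the whole chain; which of several like atoms carries a label into the next step is our convention and no finding.

The second step has both products of the step before it as its reactants, `[H]/[N:7]=[N:11]/[N:4]=[CH2:10]` and `O=[CH:3][NH2:5]`. In step 2 Ha-N11 and H5-N7 form and C3-Ha and N5-H5 break. Both hydrogens come off one molecule and both are placed on its partner. In `[NH2:5][CH:3]=O` Ha sits on C3 and H5 on N5. In the product `[NH2:7][NH:11][N:4]=[CH2:10]` Ha sits on N11 and the former H5 on N7. The drawing of `[CH2:10]=[N:4][NH:11][NH2:7]` shows what follows for the nitrogen row. N7 carries two hydrogens, N11 carries one, and the double bond from N4 to C10 is the only one left. N11-N7 drops to a single bond. The partner comes out as `O=[C:3]=[NH:5]`. There C3 carries no hydrogen and is doubly bonded both to the oxygen and to N5, and N5 carries one hydrogen. N5-C3 rises to a double bond.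

Of the seven atoms whose bonds change here, six form a ring at the saddle point, and one bond that changes lies outside it: N11-N4, which is drawn single on both sides and changes only in its computed order. Which of the two hydrogen transfers stands further along in that one picture? For H5 the calculation finds H5-N7 with a bond order of 0.71 at the saddle point of step 2 and N5-H5 with a bond order of 0.19. For Ha it has Ha-N11 with a bond order of 0.26 and C3-Ha with a bond order of 0.62. The bonds between the heavy atoms appear as N5-C3 with a bond order of 1.59, N11-N7 with a bond order of 1.33 and N11-N4 with a bond order of 1.25. In distances the four bonds to hydrogen are Ha-N11 at 1.59 Å and H5-N7 at 1.08 Å and C3-Ha at 1.24 Å and N5-H5 at 1.69 Å. Do the two molecules ever meet in the arrangement that this ring asks for? The calculations leave that question unanswered.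

From the first structure to the last, by the labels: H5-N7 is there at the end and was not at the start; C3-C10 and N5-H5 were there at the start and are not at the end; C3-Ha forms and breaks again on the way; Ha-N11 breaks and forms again on the way.

How high does this road lie as a whole, and where does it come out?

A barrier counts from the side before its step, each molecule optimised on its own, and stands, like every energy here, at B3LYP-D3/TZVP in the gas phase; all are electronic energies, without zero-point or thermal corrections. From the RGD1 data set come the energies, at B3LYP-D3/TZVP; from us the bond orders and charges, at B3LYP-D3(BJ)/def2-SVP on its geometries; the set tied each saddle point to its reaction by a trained classifier and reports no path followed from any of them at a DFT level. Each step is an entry of its own in the data set; we have joined them: one entry's product side is the next entry's reactant side, and its energies in the two entries agree within 0.05 kcal/mol. Whether a molecule would take this road, the numbers do not say. The profile in kcal/mol, heights counted from the starting molecule: step 1, a barrier of 54.0 to a saddle point at 54.0, products at 12.7; step 2, a barrier of 43.7 to a saddle point at 56.4, products at 8.4.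

The largest barrier is step 1's, 54.0 kcal/mol; the largest rise, 56.4 kcal/mol, runs from the starting molecule to step 2's saddle point: judged by electronic energy, no step of this chain is called the slowest. As for the top, the saddle point of step 2, 56.4 kcal/mol above the starting molecule, is the highest point of this chain. Its parts are these: the products of step 1 lie 12.7 kcal/mol above the starting molecule; step 2's barrier is 43.7 kcal/mol; so its saddle point lies 56.4 kcal/mol above the starting molecule. At the far side, this chain ends 8.4 kcal/mol above the starting molecule. From the starting molecule to the saddle point of step 2 this chain rises by 56.4 kcal/mol: the largest rise from any of its points to a later saddle point. Finally, for the pair `[H]/N=N/N=C` and `NC=O`, from the products of step 1 it is 41.2 kcal/mol back over step 1's saddle point and 43.7 kcal/mol on over step 2's: the way back is the lower one.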